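In `C/[N+:3]([O-:2])=[CH:8]/c1ccccc1Cl.FC[C:5]#[CH:4]>>C[N:3]1[O:2][C:5](CF)=[CH:4][C@@H:8]1c1ccccc1Cl`, the bonds to be made are C8-C4 and O2-C5. Of the bonds already there, none is broken outright: C8-N3 drops to a single bond, and C4-C5 drops to a double bond.

C8 is the carbon that carries the chlorophenyl ring, and C5 is the alkyne carbon that carries the fluoromethyl group. N3 keeps its methyl group and stays joined to O2. The product ring holds N3, O2, C5, C4 and C8, five atoms in all, and the formal charges on N3 and O2 are gone.

The step drawn here, read from left to right, is a 1,3-dipolar cycloaddition of a nitrone to an alkyne.

Where were the structures found? The saddle point and the minima on both sides were optimised at B3LYP-D3(BJ)/def2-SVP. At the saddle point, the reacting atoms form a ring of five atoms.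

How high is the barrier at that saddle point, what does the reaction energy come to, and how far does each number differ at other levels on those same structures? The setting, unless another is named: electronic energy, B3LYP-D3(BJ)/def2-SVP, the gas phase, with a barrier measured from the separated molecules. Where the structures were optimised, the calculation finds a barrier of 7.3 kcal/mol in electronic energy above the separated molecules at B3LYP-D3(BJ)/def2-SVP in the gas phase.

What do single points on those structures give for the barrier? The first, in the same basis set, yields a barrier of 15.3 kcal/mol in electronic energy above the separated molecules at B3LYP/def2-SVP//B3LYP-D3(BJ)/def2-SVP in the gas phase. The second, in a new basis set, comes to a barrier of 12.3 kcal/mol in electronic energy above the separated molecules at B3LYP-D3(BJ)/def2-TZVP//B3LYP-D3(BJ)/def2-SVP in the gas phase. The third brings a barrier of 11.0 kcal/mol in electronic energy above the separated molecules at M06-2X/6-311+G(d,p)//B3LYP-D3(BJ)/def2-SVP in the gas phase. The fourth has a barrier of 14.3 kcal/mol in electronic energy above the separated molecules at ωB97X-D/def2-TZVP//B3LYP-D3(BJ)/def2-SVP in the gas phase.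

And the two sides of the reaction? The level of the optimisation has a -47.2 kcal/mol reaction energy in electronic energy between the separate, relaxed molecules of the two sides at B3LYP-D3(BJ)/def2-SVP in the gas phase. The first two single points yield a -40.3 kcal/mol reaction energy in electronic energy between the separate, relaxed molecules of the two sides at B3LYP/def2-SVP//B3LYP-D3(BJ)/def2-SVP in the gas phase and a -39.9 kcal/mol reaction energy in electronic energy between the separate, relaxed molecules of the two sides at B3LYP-D3(BJ)/def2-TZVP//B3LYP-D3(BJ)/def2-SVP in the gas phase. The remaining two yield a -48.9 kcal/mol reaction energy in electronic energy between the separate, relaxed molecules of the two sides at M06-2X/6-311+G(d,p)//B3LYP-D3(BJ)/def2-SVP in the gas phase and a -47.0 kcal/mol reaction energy in electronic energy between the separate, relaxed molecules of the two sides at ωB97X-D/def2-TZVP//B3LYP-D3(BJ)/def2-SVP in the gas phase.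

How far does each single-point barrier stand from the barrier at the level of the optimisation? Within the same basis set, going from B3LYP-D3(BJ)/def2-SVP to B3LYP/def2-SVP//B3LYP-D3(BJ)/def2-SVP, in electronic energy in the gas phase, raises the barrier, counted from the separated molecules, by 8.0 kcal/mol. For the second single point, going from B3LYP-D3(BJ)/def2-SVP to B3LYP-D3(BJ)/def2-TZVP//B3LYP-D3(BJ)/def2-SVP, in electronic energy in the gas phase, raises the barrier, counted from the separated molecules, by 5.0 kcal/mol. For the third, going from B3LYP-D3(BJ)/def2-SVP to M06-2X/6-311+G(d,p)//B3LYP-D3(BJ)/def2-SVP, in electronic energy in the gas phase, raises the barrier, counted from the separated molecules, by 3.7 kcal/mol. For the fourth, going from B3LYP-D3(BJ)/def2-SVP to ωB97X-D/def2-TZVP//B3LYP-D3(BJ)/def2-SVP, in electronic energy in the gas phase, raises the barrier, counted from the separated molecules, by 7.0 kcal/mol.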